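Start from the structures as drawn: `ClC(Cl)(Cl)[C:1]([O:8][C@H:9](C1CCCC1)[CH:3]=[CH2:5])=[NH:7]>>ClC(Cl)(Cl)[C:1](=[O:8])[NH:7][CH2:5]/[CH:3]=[CH:9]\C1CCCC1`. C1 carries the trichloromethyl group, a double bond to N7 and a single bond to O8. O8 leads on to C9, which bears a hydrogen, a cyclopentyl ring and the vinyl unit of C3 and C5. N7 carries one hydrogen, and C5 is the unsubstituted methylene end of that vinyl unit. Comparing the two sides, N7-C5 forms and O8-C9 breaks. C1-O8 rises to a double bond and N7-C1 drops to a single bond. C9-C3 rises to a double bond and C3-C5 drops to a single bond. As drawn, from left to right, this step is a [3,3]-sigmatropic rearrangement of an allylic imidate to an amide (the Overman type). At the saddle point the reacting atoms form a ring of six atoms, in a chair.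

What does it cost to get there? And what exactly does "the barrier" denote: does it remain one figure when the kind of energy is changed, or the level? Before any figure can be trusted, its terms have to be known: barriers are counted from the reactant at its lowest located minimum; unless something else is named they are given in electronic energy, in the gas phase, at ωB97M-V/def2-TZVP//B3LYP-D3(BJ)/def2-SVP. On those terms the calculation gives a 38.0 kcal/mol barrier in electronic energy above the reactant at its lowest located minimum at ωB97M-V/def2-TZVP//B3LYP-D3(BJ)/def2-SVP in the gas phase.

What does a bare electronic energy leave out? Zero-point energy is the vibrational energy that a molecule keeps even in its lowest vibrational state. With that term in the count, the step carries a 36.6 kcal/mol barrier in electronic energy with zero-point energy above the reactant at its lowest located minimum at ωB97M-V/def2-TZVP//B3LYP-D3(BJ)/def2-SVP in the gas phase. Going from electronic energy to electronic energy with zero-point energy at B3LYP-D3(BJ)/def2-SVP in the gas phase lowers the barrier, counted from the reactant at its lowest located minimum, by 1.4 kcal/mol.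

What of enthalpy? The step now shows a 36.4 kcal/mol barrier in enthalpy above the reactant at its lowest located minimum at ωB97M-V/def2-TZVP//B3LYP-D3(BJ)/def2-SVP in the gas phase. Going from electronic energy to enthalpy at B3LYP-D3(BJ)/def2-SVP in the gas phase lowers the barrier, counted from the reactant at its lowest located minimum, by 1.6 kcal/mol.

And free energy? Here the calculation arrives at a 37.5 kcal/mol barrier in free energy (harmonic, 1 atm) above the reactant at its lowest located minimum at ωB97M-V/def2-TZVP//B3LYP-D3(BJ)/def2-SVP in the gas phase. Going from electronic energy to free energy (harmonic, 1 atm) at B3LYP-D3(BJ)/def2-SVP in the gas phase moves the barrier, counted from the reactant at its lowest located minimum, by 0.5 kcal/mol, which counts as about the same.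

Are the low modes a weak point? With their treatment replaced, the saddle point sits at a 37.1 kcal/mol barrier in free energy (low modes after Grimme, 1 atm) above the reactant at its lowest located minimum at ωB97M-V/def2-TZVP//B3LYP-D3(BJ)/def2-SVP in the gas phase.

The standard state still has to be fixed. The step then shows a 37.5 kcal/mol barrier in free energy (harmonic, 1 M) above the reactant at its lowest located minimum at ωB97M-V/def2-TZVP//B3LYP-D3(BJ)/def2-SVP in the gas phase. With the low modes treated as just described, it carries a 37.1 kcal/mol barrier in free energy (low modes after Grimme, 1 M) above the reactant at its lowest located minimum at ωB97M-V/def2-TZVP//B3LYP-D3(BJ)/def2-SVP in the gas phase.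

A sceptic now asks about the method itself: what happens to the electronic barrier when the geometries stay and the level is exchanged? On the geometries optimised at B3LYP-D3(BJ)/def2-SVP, the saddle point's and those of the minima on both sides, the barrier in electronic energy above the reactant at its lowest located minimum in the gas phase comes to 32.2 kcal/mol at B3LYP-D3(BJ)/def2-SVP, 38.8 kcal/mol at M06-2X/6-311+G(d,p), 39.6 kcal/mol at M06-2X/def2-TZVP, 36.4 kcal/mol at ωB97X-D/6-311+G(d,p) and 38.0 kcal/mol at ωB97M-V/def2-TZVP.

How large is each step away from the level that supplied the geometries? One functional appears with two basis sets. Going from B3LYP-D3(BJ)/def2-SVP to M06-2X/6-311+G(d,p)//B3LYP-D3(BJ)/def2-SVP, in electronic energy in the gas phase, raises the barrier, counted from the reactant at its lowest located minimum, by 6.6 kcal/mol. Going from B3LYP-D3(BJ)/def2-SVP to M06-2X/def2-TZVP//B3LYP-D3(BJ)/def2-SVP, in electronic energy in the gas phase, raises the barrier, counted from the reactant at its lowest located minimum, by 7.4 kcal/mol. Finally, going from B3LYP-D3(BJ)/def2-SVP to ωB97X-D/6-311+G(d,p)//B3LYP-D3(BJ)/def2-SVP, in electronic energy in the gas phase, raises the barrier, counted from the reactant at its lowest located minimum, by 4.2 kcal/mol.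

Where does the step lead?

The path ends with a reaction energy of -13.9 kcal/mol in electronic energy between the minima at the two ends of the path at ωB97M-V/def2-TZVP//B3LYP-D3(BJ)/def2-SVP in the gas phase.

The calculation also has a reaction energy of -18.6 kcal/mol in electronic energy between the minima at the two ends of the path at B3LYP-D3(BJ)/def2-SVP in the gas phase.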